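Take the step as drawn and ask yourself what sits where: `COC(=O)N[C:4](/[CH:7]=[CH:3]/COC[CH:8]=[CH2:1])=[CH2:6]>>COC(=O)N[C:4]1=[CH:7][C@@H:3]2COC[C@@H:8]2[CH2:1][CH2:6]1`. What do you see on C4? A nitrogen carrying a methoxycarbonyl group, and the same carbon holds the methylene end C6 by a double bond. Beside C4 stands C7, which bears one hydrogen and is joined by a double bond to C3. So C6, C4, C7 and C3 make up two double bonds linked by a single bond. And what hangs on C3? A methylene group, an ether oxygen and a second methylene group, and this tether ends at C8, the inner carbon of a vinyl group whose outer end is C1. All the reacting atoms therefore lie in one molecule.

Which bonds must change? C3-C8 forms and C6-C1 forms. C4-C6, C3-C7 and C8-C1 each drop to a single bond, and C7-C4 rises to a double bond. As drawn, the product holds a six-membered ring of carbon atoms fused to a five-membered ring that contains the oxygen. The step drawn here, read from left to right, is an intramolecular Diels-Alder reaction.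

Where were the geometries found? The reactant, the saddle point and the product were optimised at B3LYP-D3(BJ)/def2-SVP, and the saddle point there has a cis ring fusion. Every other level you meet today is a single point on those geometries. Two questions now stand open. How high is the barrier at each level? And how far does each number lie from the one at the level of the geometries?

The level is B3LYP-D3(BJ)/def2-SVP in the gas phase, the energies are given in electronic energy and a barrier is counted from the reactant at its lowest located minimum, unless something else is named. What is the barrier to begin with? The calculation finds a 20.5 kcal/mol barrier in electronic energy above the reactant at its lowest located minimum at B3LYP-D3(BJ)/def2-SVP in the gas phase. Take the dispersion term away, and what do you get? On those geometries you get a 26.0 kcal/mol barrier in electronic energy above the reactant at its lowest located minimum at B3LYP/def2-SVP//B3LYP-D3(BJ)/def2-SVP in the gas phase. Two other functionals remain, each with its own basis set. On those geometries the next level yields a 24.1 kcal/mol barrier in electronic energy above the reactant at its lowest located minimum at M06-2X/6-311+G(d,p)//B3LYP-D3(BJ)/def2-SVP in the gas phase. The last one comes out at a 25.5 kcal/mol barrier in electronic energy above the reactant at its lowest located minimum at ωB97M-V/def2-TZVP//B3LYP-D3(BJ)/def2-SVP in the gas phase.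

Now the reaction energies, in the same order of levels. The step comes with a reaction energy that comes to -38.8 kcal/mol in electronic energy between the reactant and the product, each at its lowest located minimum at B3LYP-D3(BJ)/def2-SVP in the gas phase. Next stands a reaction energy that comes to -35.1 kcal/mol in electronic energy between the reactant and the product, each at its lowest located minimum at B3LYP/def2-SVP//B3LYP-D3(BJ)/def2-SVP in the gas phase. Then comes a reaction energy that comes to -40.3 kcal/mol in electronic energy between the reactant and the product, each at its lowest located minimum at M06-2X/6-311+G(d,p)//B3LYP-D3(BJ)/def2-SVP in the gas phase. The last level gives a reaction energy that comes to -41.7 kcal/mol in electronic energy between the reactant and the product, each at its lowest located minimum at ωB97M-V/def2-TZVP//B3LYP-D3(BJ)/def2-SVP in the gas phase.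

How far apart are the barriers, then? Begin with the dispersion term: at B3LYP-D3(BJ)/def2-SVP, in electronic energy, the D3(BJ) dispersion term lowers the barrier, counted from the reactant at its lowest located minimum, by 5.5 kcal/mol. Turn to the next level: from B3LYP-D3(BJ)/def2-SVP to M06-2X/6-311+G(d,p)//B3LYP-D3(BJ)/def2-SVP the barrier, counted from the reactant at its lowest located minimum, rises by 3.6 kcal/mol; both barriers are in electronic energy in the gas phase. And for the last of them, from B3LYP-D3(BJ)/def2-SVP to ωB97M-V/def2-TZVP//B3LYP-D3(BJ)/def2-SVP the barrier, counted from the reactant at its lowest located minimum, rises by 5.0 kcal/mol; both barriers are in electronic energy in the gas phase.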